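Take the reactant end of the path, where no bond has started to change. The step as drawn is `COC(=O)c1ccc([C:7](=[O:1])[N:3](C)[SiH3:8])cc1>>COC(=O)c1ccc(/[C:7]([O:1][SiH3:8])=[N:3]\C)cc1`. As drawn, from left to right, this step is a 1,3-shift of a silyl group from nitrogen to oxygen.

The reactant, `COC(=O)c1ccc([C:7](=[O:1])[N:3](C)[SiH3:8])cc1`, is built on a benzene ring with two substituents at opposite ring positions. One of them is a methyl ester. The other is an amide group, joined to the ring through its carbonyl carbon, C7. This carbon carries O1 by a double bond and N3 by a single bond. N3 has three neighbours: C7, a methyl group and Si8. Si8 is the silicon of the silyl group, and it carries three hydrogens, with N3 as its one further neighbour. O1 has C7 as its sole neighbour. Read along the chain, the reacting atoms run Si8, N3, C7, O1, so the silicon and the oxygen stand at the two ends of a chain of four atoms and share no bond in the reactant.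

The product, `C/[N:3]=[C:7](/[O:1][SiH3:8])c1ccc(C(=O)OC)cc1`, has the same atoms in a different arrangement. Si8 now sits on O1, and N3 carries the methyl group and C7 alone. This makes the product a silyl imidate, with its silyl group on oxygen and a carbon-nitrogen double bond in the place of the carbonyl group.

Four bonds change in the same step. Si8-O1 forms as a new bond. Si8-N3 breaks. N3-C7 rises to a double bond. C7-O1 drops to a single bond. The count, then, is one bond formed, one broken and two that change their order.

The groups at the reacting atoms travel through the step unchanged. The methyl group stays on N3. The benzene ring stays on C7, with the methyl ester at the opposite ring position, and the ester group is drawn alike on both sides of the arrow. The three hydrogens stay on Si8. Neither structure carries a formal charge.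

A bond's progress is the share made of its change in Wiberg bond order from end to end of the path; the energies, electronic, in the gas phase, at B3LYP-D3(BJ)/def2-SVP, count from the minimum at the reactant end of the path. 11.9 kcal/mol is the barrier, +4.6 kcal/mol the reaction energy. At the saddle point Si8-O1 measures 1.92 Å (bond order 0.46) and Si8-N3 measures 2.01 Å (bond order 0.47). The 46 steps of its class, computed alike, have a median of 51% for how far the two forming and breaking bonds have come at the saddle point, and eight of ten lie between 48% and 55%; here it is 53% on the mean: this step lies inside that span. These steps split at their median reaction energy, +9.2 kcal/mol: the less uphill half has its saddle points at a median of 49%, the other half at 53%: in this class the bonds have come less far at the saddle points of the less uphill steps; this step is of the less uphill half. Beside two other classes computed alike, from the most downhill on, each with its median reaction energy and the median of how far the bonds have come at its saddle points: a Curtius rearrangement, 165 steps: -47.7 kcal/mol, 35%; a propargyl Claisen-type [3,3]-sigmatropic rearrangement to an allene, 120 steps: -24.9 kcal/mol, 38%; this step's class, 46 steps: +9.2 kcal/mol, 51%. In this step's class the bonds have come within 4 points of the class's median in eight of ten or more of the steps: so much to allow for on a next step of the class; less far the less uphill that next step is. At the more reliable ωB97M-V/def2-TZVP the median reaction energy for the Curtius rearrangement would be about -56 kcal/mol in place of -47.7 kcal/mol.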